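`Cn1cc([C:2](CSc2nnnn2C)=[O:4])cc1C(N)=O.[RuH:5]<-1<-2<-3<-4<-5<-6([O]CC[NH:6]6C)<-[c]6([cH]1[c]5([cH]4[c]2(C)[cH]63)C)C`

The groups next to the metal settle this answer. Ru5 holds the hydrogen H5, and the amine nitrogen N6 bonded to it carries the hydrogen H6 and a methyl group. The partner is a ketone: C2 carries O4, a pyrrole ring bearing a carboxamide, and a methylene group that leads through sulfur to a tetrazole ring. The step is drawn here: `Cn1cc([C:2](CSc2nnnn2C)=[O:4])cc1C(N)=O.[RuH:5]<-1<-2<-3<-4<-5<-6([O]CC[NH:6]6C)<-[c]6([cH]1[c]5([cH]4[c]2(C)[cH]63)C)C>>Cn1cc([C@@H:2](CSc2nnnn2C)[OH:4])cc1C(N)=O.[Ru:5]1<-2<-3<-4<-5<-6(<-[cH]7[c]6(C)[cH]2[c]5(C)[cH]4[c]73C)[O]CC[N:6]1C`. At the start Ru5 holds mesitylene and an amino alkoxide. The step is the reduction of a carbonyl group by a ruthenium hydride and the amine bound beside it. By the drawing, C2-H5 and O4-H6 form, and Ru5-H5 and N6-H6 break. Geometries and energies were computed with OrbMol v2, a neural network potential. The aromatic ring on C2 faces the ring ligand of Ru5, and the opposite arrangement was not computed.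

The forecaster saw the structures, the type of step, the method and a remark on the start, but no number. The forecaster pictured a concerted but uneven transfer around a ring, in which H5 moved from the metal to C2 while H6 stayed on N6, hydrogen-bonded to O4, and moved late. It reasoned that this contact strengthened the pull on C2 and let the hydride go without a separate charged intermediate. It judged that the electron-rich mesitylene ring and the anionic alkoxide oxygen made the hydrogen on the metal strongly hydridic, which favoured an early, low saddle point. It reasoned that the pyrrole ring tempered C2 by donating into the carbonyl, while the carboxamide and the sulfur-bearing methylene withdrew electrons and kept C2 reasonably electrophilic. It expected a stabilising contact between the aromatic ring on C2 and the ring ligand, with only mild crowding, and, counting from a bound start with the hydrogen bond already in place, it settled on a modest barrier. It judged the overall change almost balanced, with the unsaturated metal product partly rescued by donation from the alkoxide oxygen and the amido nitrogen and by a hydrogen bond from the new hydroxyl group, and it reasoned that the lost pyrrole-carbonyl conjugation made the step slightly uphill. It expected the distance from C2 to H5 to stay long at the transition state and the bond from Ru5 to H5 to be only modestly stretched.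

The second part of the answer gives the computed result. OrbMol v2 approximates ωB97M-V/def2-TZVPD, and a small network trained at that level on like steps corrected its electronic energies. The two drawn molecules make up one complex at the start and at the end. The measure is gas-phase electronic energy, from the starting form. The step takes a climb of 15.7 kcal/mol to the saddle point. One conformer and arrangement of the partners was followed, and a lower one is not ruled out. The guess for the barrier, 9.0 kcal/mol, ended up 6.7 kcal/mol too low. The step ends 4.8 kcal/mol above its start, which leaves 10.9 kcal/mol for the reverse step. The guess for the end minus the start, 2.0 kcal/mol, turned out 2.8 kcal/mol too low. Zero-point energy is missing from the electronic energies, and a hydrogen moves in this step.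

Which hydrogen is on the move at the top of the climb? The saddle point belongs to the move of the hydride, with the proton still on nitrogen. C2-H5 measures 1.40 Å at the saddle. The guess for C2-H5 at the transition state, 1.58 Å, proved 0.18 Å too long. Ru5-H5 is 1.77 Å at the saddle point. The guess of 1.72 Å for Ru5-H5 in the transition state came out 0.05 Å too short. At the transition state N6-H6 comes to 1.05 Å, and O4-H6 stands at 1.63 Å at the saddle. At the transition state O4-C2 comes to 1.28 Å, and Ru5-N6 is 2.15 Å at the saddle point. At the saddle point the angle Ru5-H5-C2 comes to 148°, and the angle N6-H6-O4 is 164° at the transition state. No bond lengths are given for the start and the end, as too few were checked. The path runs through to the alcohol, and it is less sure that no ion pair, with the hydride alone moved, lies on the way behind a saddle point of its own. Only this one step of the cycle was calculated.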